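Read from the left of `C[C@@H:1]1[CH2:5][C:8](=O)[O:3]1>>C[CH:1]=[CH2:5].O=[C:8]=[O:3]`, C1 carries a methyl group and one hydrogen, C5 is a methylene carbon, C8 carries an exocyclic carbonyl oxygen, and O3 bears nothing beyond its two ring bonds. As drawn, from left to right, this step is a loss of carbon dioxide from a beta-lactone ([2+2] cycloreversion to an alkene).

The reactant is a four-membered ring of C1, C5, C8 and O3, a cyclic ester in which C8 is the carbonyl carbon and O3 the ester oxygen. C1 is the one stereocentre of the molecule, and its configuration is drawn. The methylene carbon C5 links C1 to the carbonyl carbon, and O3 closes the ring from C8 back to C1. Of the four ring bonds, two break: C5-C8 and C1-O3. These two share no atom, so the ring parts into two pieces, one holding C1 and C5, the other holding C8 and O3. The other two ring bonds stay in place and change their order: C5-C1 rises to a double bond, and O3-C8 rises to a double bond. The new alkene is propene, in which C1 keeps its methyl group and its hydrogen and is a stereocentre no longer, while C5 is now a terminal methylene end. The other product is carbon dioxide, with C8 bearing two double bonds to oxygen. The two sides of the arrow fix which bonds change, and they say nothing about the timing of those changes.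

On geometries from B3LYP-D3(BJ)/def2-SVP throughout: electronic energies in the gas phase, with barriers from the reactant at its lowest located minimum. The barrier of this step: 37.8 kcal/mol at B3LYP/def2-SVP; 37.1 kcal/mol at B3LYP-D3(BJ)/def2-SVP; the move, -0.7 kcal/mol. In its class, 166 steps computed alike, the same change comes to -0.8 kcal/mol in the median and to between -1.3 kcal/mol and -0.5 kcal/mol in eight of ten: this step lies inside that span. In eight of ten or more of these steps the class's median, added to the barrier at B3LYP/def2-SVP, gave the barrier at B3LYP-D3(BJ)/def2-SVP to within 0.5 kcal/mol: on a next step of the class computed alike allow for that much. On this step itself 37.8 kcal/mol with the median added gives 37.0 kcal/mol, 0.1 kcal/mol from the 37.1 kcal/mol at B3LYP-D3(BJ)/def2-SVP: within that allowance.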